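`Fc1ccc(/[CH:8]=[CH:4]/[CH2:1][O:9][C:6](C(Cl)(Cl)Cl)=[NH:5])cc1`

Which bonds change when this imidate becomes an amide, and what sits around them?

Start with the groups: a para-fluorophenyl ring stands on the alkene carbon C8, and a trichloromethyl group stands on the imidate carbon C6. Both sides of the arrow carry these groups: `Fc1ccc(/[CH:8]=[CH:4]/[CH2:1][O:9][C:6](C(Cl)(Cl)Cl)=[NH:5])cc1>>Fc1ccc([C@H:8]([NH:5][C:6](C(Cl)(Cl)Cl)=[O:9])[CH:4]=[CH2:1])cc1`. As drawn, from left to right, this step is a [3,3]-sigmatropic rearrangement of an allylic imidate to an amide (the Overman type).

Take the left side slowly. The molecule there is an allylic imidate. C6 bears a double bond to N5, which carries one hydrogen, and a single bond to O9. O9 is tied to C1, a methylene carbon, and C1 is tied to C4. C4 and C8 share a double bond, drawn trans, and each of them carries one hydrogen. The six atoms N5, C6, O9, C1, C4 and C8 are linked in a single open chain, with a double bond at each end.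

The right side is an amide. C6 is its carbonyl carbon, with O9 as the oxygen and N5 as the nitrogen. N5 is bonded to C8, a stereocentre drawn with one configuration, whose four partners are hydrogen, the fluorophenyl ring, N5 and C4. C4 and C1 make up a vinyl group, with C1 as the methylene end.

Now compare the two sides bond by bond. N5-C8 is the new bond on the product side, and O9-C1 is the bond that is gone. C6-O9 rises to a double bond, and N5-C6 drops to a single bond. C1-C4 rises to a double bond, and C4-C8 drops to a single bond.

Only the level of the energy changes: the geometries are those of B3LYP-D3(BJ)/def2-SVP; each reaction energy is taken between the reactant and the product, each at its lowest located minimum; all energies are electronic energies in the gas phase. From B3LYP-D3(BJ)/def2-SVP to ωB97M-V/def2-TZVP this step's reaction energy goes from -15.7 kcal/mol to -14.8 kcal/mol: a shift of +0.9 kcal/mol. Over 279 counted steps of this class, the median shift is +2.6 kcal/mol and eight of ten fall between +0.6 kcal/mol and +4.7 kcal/mol; this step is among those counted and lies inside that span. With a further step of this class in hand, its reaction energy at B3LYP-D3(BJ)/def2-SVP plus 2.6 kcal/mol stands for the one at ωB97M-V/def2-TZVP, give or take 2.1 kcal/mol (how far the span above reaches from its median); it is the shift's spread that the margin measures: how near either level comes to the true value is another matter. Worked on this step, -15.7 kcal/mol plus 2.6 kcal/mol makes -13.1 kcal/mol; the calculation at ωB97M-V/def2-TZVP has -14.8 kcal/mol, 1.7 kcal/mol away, inside the margin.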